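The forecaster could see the structures, the bonds that change, the level and the medium. It could see no number. I start from the same drawing: `C1CC1[N+:4](=[CH2:8])[O-:7].C[C:3]#[C:6]c1ccc(Cl)cc1>>C[C:3]1=[C:6](c2ccc(Cl)cc2)[CH2:8][N:4](C2CC2)[O:7]1`. The step drawn here, read from left to right, is a 1,3-dipolar cycloaddition of a nitrone to an alkyne. Partner A is `[CH2:8]=[N+:4]([O-:7])C1CC1`, which bears N4, O7 and C8, and partner B is `C[C:3]#[C:6]c1ccc(Cl)cc1`, which bears C3 and C6.

I read the left side. In partner A, N4 carries a cyclopropyl ring and a double bond to C8, which has two hydrogens. N4 is drawn cationic and O7 anionic. In partner B, C3 and C6 share a triple bond. C3 carries a methyl group. C6 carries a chlorophenyl ring.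

Now the right side. Two bonds form: C8-C6 and O7-C3. C3, C6, C8, N4 and O7 close a ring of five atoms. C8-N4 drops to a single bond. C6-C3 is triple on the left and double on the right. That much I can commit to from the drawing alone.

Now the forecast. The forecaster reasoned that the chloroaryl group would support C6 as the alkyne carbon under attack. It thought the unsubstituted C8 would be the accessible end of the dipole. It judged O7 to be the less reactive terminus. The forecaster concluded that O7-C3 would be the longer of the two distances at the transition state. It expected an early transition state. The forecaster argued that an alkyne would react more sluggishly than an alkene. It assumed that the partners would be only weakly polarized. From these points it expected a barrier above the weakly bound complex.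

I go to the calculation and take the saddle point. The optimised structure has a single imaginary frequency of 403i cm-1. C8-C6 makes up 62% of the stretching of the two forming bonds in the imaginary mode. I take the carbon-carbon contact next. The saddle point has a C8-C6 distance of 2.18 Å at the transition state. The forecast of 2.20 Å for C8-C6 proved 0.02 Å too long, which counts as a hit.

On to the oxygen end. Here I find an O7-C3 distance of 2.06 Å. The forecast of 2.38 Å for O7-C3 proved 0.32 Å too long. For scale, I look at the finished ring, which has a C8-C6 distance of 1.52 Å at the product end of the path and an O7-C3 distance of 1.37 Å.

Distances alone leave me short of a position on the path, so I need a second gauge. Charges are IAO charges and bond orders are Wiberg bond orders in the IAO basis, at B3LYP-D3(BJ)/def2-SVP. At the saddle point I count a C8-C6 bond order of 0.34 at the transition state and an O7-C3 bond order of 0.33. The bonds of the two partners stand at a C8-N4 bond order of 1.40, a C6-C3 bond order of 2.35 and an N4-O7 bond order of 1.21.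

How far along is the step? C8-C6 has covered 34% of the way to its product bond order, and O7-C3 has covered 32% of the way to its product bond order. The two forming bonds have made 33% of their change in bond order on average. The blind forecast that the transition state would be early holds: this is an early transition state. Along the path the bonds change in one stage.

Next, the frontier orbitals. The gap from the HOMO of partner B to the LUMO of partner A at B3LYP-D3(BJ)/def2-SVP, 5.5 eV, is larger than the gap from the HOMO of partner A to the LUMO of partner B at B3LYP-D3(BJ)/def2-SVP, 5.0 eV.

I turn to energies, and I fix the convention at this point. Here the level is ωB97M-V/def2-TZVP//B3LYP-D3(BJ)/def2-SVP in the gas phase, energies are told in free energy (harmonic, 1 atm) and a barrier is measured from the complex of the two partners, save where something else is named. I begin at the far end of the path. The closed ring comes with a reaction energy of -33.5 kcal/mol at ωB97M-V/def2-TZVP//B3LYP-D3(BJ)/def2-SVP in the gas phase, in free energy (harmonic, 1 atm), between the minima at the two ends of the path.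

Then I ask what the saddle point costs, partner by partner. The 13.0 kcal/mol of electronic energy to distort partner A, the 12.9 kcal/mol of electronic energy to distort partner B and the electronic interaction energy of -15.5 kcal/mol between them add up to the barrier of 10.4 kcal/mol in electronic energy above the separated molecules at B3LYP-D3(BJ)/def2-SVP in the gas phase.

One height remains. In the calculation it is a 23.9 kcal/mol barrier at ωB97M-V/def2-TZVP//B3LYP-D3(BJ)/def2-SVP in the gas phase, in free energy (harmonic, 1 atm), above the complex of the two partners. The blind forecast of 22.0 kcal/mol for the barrier in free energy (harmonic, 1 atm) above the complex of the two partners at ωB97M-V/def2-TZVP//B3LYP-D3(BJ)/def2-SVP in the gas phase proved 1.9 kcal/mol too low, which counts as a hit.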